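`O=[c:6]1[o:5][c:3](-c2ccccc2)[n:1][n:7]1-c1cccnc1`

I start with the drawing. The reactant has a five-membered ring. A phenyl group sits on C3. A pyridine ring sits on N7. C6 carries a carbonyl oxygen, and O5 links C6 to C3.

Now the reaction as drawn: `O=[c:6]1[o:5][c:3](-c2ccccc2)[n:1][n:7]1-c1cccnc1>>O=[C:6]=[O:5].c1ccc([C:3]#[N+:1][N-:7]c2cccnc2)cc1`.

As drawn, from left to right, this step is a loss of carbon dioxide from a 1,3,4-oxadiazol-2(3H)-one to a nitrile imine.

I read the bonds. C3-O5 breaks and N7-C6 breaks, so carbon dioxide leaves. C6-O5 rises to a double bond, and N1-C3 rises to a triple bond.

What should this cost? The forecaster reasoned that a delocalised ring was being torn apart. The forecaster expected a high-energy dipole with separated charges as one fragment. The forecaster thought that stable carbon dioxide made the step viable. The forecaster argued that the phenyl group would help by conjugation and that the pyridine ring would accept negative charge. Both groups should lower the barrier. The forecaster reasoned that strong ring bonds would still have to break before the stabilisation in the products developed. The forecaster expected an uphill electronic energy for the whole step, with two sigma bonds and the ring's delocalisation lost against two new pi bonds.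

I fix my yardstick now. The level is ωB97M-V/def2-TZVP//B3LYP-D3(BJ)/def2-SVP in the gas phase and the energies are given in electronic energy, unless something else is named; a barrier is counted from the reactant at its lowest located minimum.

The calculation places the saddle point at a barrier in electronic energy above the reactant at its lowest located minimum at ωB97M-V/def2-TZVP//B3LYP-D3(BJ)/def2-SVP in the gas phase that comes to 59.2 kcal/mol.

The blind forecast of 41.0 kcal/mol for the barrier in electronic energy above the reactant at its lowest located minimum at ωB97M-V/def2-TZVP//B3LYP-D3(BJ)/def2-SVP in the gas phase came out 18.2 kcal/mol too low.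

I move on to other kinds of energy. With zero-point energy I get a barrier in electronic energy with zero-point energy above the reactant at its lowest located minimum at ωB97M-V/def2-TZVP//B3LYP-D3(BJ)/def2-SVP in the gas phase that comes to 55.9 kcal/mol. Enthalpy comes next, with a barrier in enthalpy above the reactant at its lowest located minimum at ωB97M-V/def2-TZVP//B3LYP-D3(BJ)/def2-SVP in the gas phase that comes to 56.7 kcal/mol.

The free energy of activation is the free energy of the saddle point minus that of the reactant, the quantity that a rate expression takes.

The harmonic treatment brings a barrier in free energy (harmonic, 1 atm) above the reactant at its lowest located minimum at ωB97M-V/def2-TZVP//B3LYP-D3(BJ)/def2-SVP in the gas phase that comes to 54.1 kcal/mol. Treating the low modes after Grimme, I have a barrier in free energy (low modes after Grimme, 1 atm) above the reactant at its lowest located minimum at ωB97M-V/def2-TZVP//B3LYP-D3(BJ)/def2-SVP in the gas phase that comes to 54.8 kcal/mol. The other standard state brings a barrier in free energy (harmonic, 1 M) above the reactant at its lowest located minimum at ωB97M-V/def2-TZVP//B3LYP-D3(BJ)/def2-SVP in the gas phase that comes to 54.1 kcal/mol. With both changes in place, I note a barrier in free energy (low modes after Grimme, 1 M) above the reactant at its lowest located minimum at ωB97M-V/def2-TZVP//B3LYP-D3(BJ)/def2-SVP in the gas phase that comes to 54.8 kcal/mol.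

Now I keep the geometries and change the method. The barrier in electronic energy above the reactant at its lowest located minimum in the gas phase, always with the saddle point and the minima on both sides as optimised at B3LYP-D3(BJ)/def2-SVP, comes to 52.5 kcal/mol at B3LYP-D3(BJ)/def2-SVP, 53.2 kcal/mol at B3LYP-D3(BJ)/6-31G(d), 59.0 kcal/mol at PBE0-D3(BJ)/def2-SVP, 60.5 kcal/mol at ωB97X-D/def2-SVP and 59.2 kcal/mol at ωB97M-V/def2-TZVP.

I take the comparisons one at a time. The first one: going from B3LYP-D3(BJ)/def2-SVP to B3LYP-D3(BJ)/6-31G(d)//B3LYP-D3(BJ)/def2-SVP, in electronic energy in the gas phase, moves the barrier, counted from the reactant at its lowest located minimum, by 0.7 kcal/mol, which counts as about the same. The second one: going from B3LYP-D3(BJ)/def2-SVP to PBE0-D3(BJ)/def2-SVP//B3LYP-D3(BJ)/def2-SVP, in electronic energy in the gas phase, raises the barrier, counted from the reactant at its lowest located minimum, by 6.5 kcal/mol. The third one: going from B3LYP-D3(BJ)/def2-SVP to ωB97X-D/def2-SVP//B3LYP-D3(BJ)/def2-SVP, in electronic energy in the gas phase, raises the barrier, counted from the reactant at its lowest located minimum, by 8.0 kcal/mol.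

Where does the step lead? The path ends with a reaction energy of 42.8 kcal/mol in electronic energy between the minima at the two ends of the path at ωB97M-V/def2-TZVP//B3LYP-D3(BJ)/def2-SVP in the gas phase. The same two ends carry a reaction energy of 36.0 kcal/mol in electronic energy between the minima at the two ends of the path at B3LYP-D3(BJ)/def2-SVP in the gas phase. The two sides show a reaction energy of 47.9 kcal/mol in electronic energy between the separate, relaxed molecules of the two sides at ωB97M-V/def2-TZVP//B3LYP-D3(BJ)/def2-SVP in the gas phase.

The blind forecast of 18.0 kcal/mol for the reaction energy in electronic energy between the separate, relaxed molecules of the two sides at ωB97M-V/def2-TZVP//B3LYP-D3(BJ)/def2-SVP in the gas phase came out 29.9 kcal/mol too low.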